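Look at the drawing with me, and start from the groups around the reacting atoms: `COC(=O)[CH:5]=[N+:2]=[N-:1].COC[C:6](C)=[S:8]>>COC[C@:6]1(C)[N:1]=[N:2][C@@H:5](C(=O)OC)[S:8]1`. As drawn, from left to right, this step is a 1,3-dipolar cycloaddition of a diazo compound to a thiocarbonyl group. What sits at C5 in the diazo compound? One hydrogen and a methyl ester group, whose carbonyl carbon is bonded directly to C5. N2 stands next to C5 and carries the formal positive charge, while the terminal N1 carries the formal negative charge. And in the other molecule? This thioketone has C6 double-bonded to S8, and C6 bears a methyl group and a methoxymethyl group. Which bonds change? C5-S8 forms and N1-C6 forms, the two new bonds of the step. C5-N2 drops to a single bond, and S8-C6 drops to a single bond. What do you have in the product? A five-membered ring of C5, N2, N1, C6 and S8, drawn with no formal charges. C5 and C6 are both stereocentres there, each drawn with a defined configuration. Barriers are told in electronic energy, at B3LYP-D3(BJ)/def2-SVP; the zero of every barrier is the separated molecules; the structures are the gas-phase ones throughout, and a solvent model is laid on them in single-point calculations. The barrier of this step is 6.5 kcal/mol in a conductor-like polarizable continuum model of acetonitrile, 6.0 kcal/mol in the SMD (solvation model based on density) continuum model of acetonitrile, and the shift is -0.5 kcal/mol. Looking at all 48 counted steps of this class, a median shift of -0.6 kcal/mol is found, and a span of -0.9 kcal/mol to -0.1 kcal/mol for eight of ten; this step belongs to those counted and lies within that span. For a further step that belongs to this class, take 0.6 kcal/mol off the value in the conductor-like model of acetonitrile, and the result estimates that step's barrier in the SMD model of acetonitrile, plus or minus 0.5 kcal/mol, the farthest that the span runs from its median; the margin is on the shift alone, not on how true either model is; more than half of the median shift is margin here (0.5 kcal/mol of 0.6 kcal/mol): the direction carries to a further step, the size much less so. With this step's own numbers the rule reads 6.5 kcal/mol less 0.6 kcal/mol, or 5.9 kcal/mol, beside 6.0 kcal/mol computed in the SMD model of acetonitrile; the two lie 0.1 kcal/mol apart, inside the margin; without the 0.6 kcal/mol of the rule the gap is 0.5 kcal/mol.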